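`CC(=O)/[CH:9]=[N+:5](\C)[CH2-:7].C/[CH:8]=[CH:4]/OC(F)(F)F`

Exam question: given the two partners below, follow the step from the reactant end to the product end, and state where the transition state lies and how high the barrier stands.

Two bonds have to be made, C9-C4 and C7-C8, and no bond is marked as breaking. The step as drawn is `CC(=O)/[CH:9]=[N+:5](\C)[CH2-:7].C/[CH:8]=[CH:4]/OC(F)(F)F>>CC(=O)[C@H:9]1[N:5](C)[CH2:7][C@H:8](C)[C@H:4]1OC(F)(F)F`. As drawn, from left to right, this step is a 1,3-dipolar cycloaddition of an azomethine ylide to an alkene.

Read the partners from their labels. In `CC(=O)/[CH:9]=[N+:5](\C)[CH2-:7]` the carbon C9 carries the acetyl group and a hydrogen and is doubly bonded to N5, which bears a formal positive charge and a methyl group. N5 is also joined to C7, a methylene end with a formal negative charge. In `C/[CH:8]=[CH:4]/OC(F)(F)F` the double bond joins C4, which carries the trifluoromethoxy group through its oxygen, to C8, which carries a methyl group. C4-C8 drops to a single bond, and so does C9-N5. The product `CC(=O)[C@@H:9]1[C@H:4](OC(F)(F)F)[C@@H:8](C)[CH2:7][N:5]1C` holds a five-membered ring with one nitrogen in it. Around that ring the atoms run N5, C7, C8, C4, C9 and back to N5. The acetyl group stays on C9, the trifluoromethoxy group on C4 and the methyl groups on C8 and N5, and in this ring N5 and C7 carry no formal charge.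

The path treated is exo, and s-cis at the carbonyl group on C9. Endo and exo go by the alkene's methyl group here, and not by its ether group. Along the path the bonds change in one stage.

For what comes next, unless something else is named, barriers are counted from the complex of the two partners and given in electronic energy, in the gas phase, at B3LYP-D3(BJ)/def2-SVP. Bond orders are Wiberg bond orders in the IAO basis.

Along the path, the atom pairs to watch are C9 with C4 and C7 with C8: the point at 24% of the stretch of the path in which the bonds change has an electronic energy at B3LYP-D3(BJ)/def2-SVP in the gas phase of 7.6 kcal/mol above the complex of the two partners, with 2.56 Å for C9-C4 (bond order 0.15), 2.42 Å for C7-C8 (0.19).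

Where does the transition state lie? The transition state is reached at 37% of the stretch of the path in which the bonds change. How far have the forming bonds come at that point? At the transition state the two forming bonds stand, on average, at 31% of their change in bond order; under 40% counts as early and over 60% as late, so it is early; the per cent of the stretch measures something else, the place on the way. How high is the barrier? The climb comes out as a 9.2 kcal/mol barrier at B3LYP-D3(BJ)/def2-SVP in the gas phase, in electronic energy, above the complex of the two partners. Beside it stands a 10.9 kcal/mol barrier at ωB97M-V/def2-TZVP//B3LYP-D3(BJ)/def2-SVP in the gas phase, in electronic energy, above the complex of the two partners.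

Beyond the transition state, read C9-C4 and C7-C8 again: the point at 76% of the stretch of the path in which the bonds change has an electronic energy at B3LYP-D3(BJ)/def2-SVP in the gas phase of 11.7 kcal/mol below the complex of the two partners, with 2.04 Å for C9-C4 (bond order 0.67), 1.75 Å for C7-C8 (0.86).

The point at 76% of that stretch is not the path's end: its energy stands 29.2 kcal/mol above the minimum at the product end of the path. The step as a whole has a reaction energy of -40.9 kcal/mol at B3LYP-D3(BJ)/def2-SVP in the gas phase, in electronic energy, between the minima at the two ends of the path. For steps of this kind the more reliable ωB97M-V/def2-TZVP puts the reaction energy about 9 kcal/mol lower than B3LYP-D3(BJ)/def2-SVP does, which would make it about -50 kcal/mol for this step.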